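The question: how high is the barrier of the step `C1[C@@H]2CN[C@@H]2CN(C1)c1[cH:8][cH:7][c:6](nc1)[N+](=O)[O-].F[C:3](F)F>>N1=[C:6]([C@@H:7]([CH:8]C(=C1)N1CC[C@@H]2CN[C@@H]2C1)[C:3](F)(F)F)[N+]([O-])=O`, and how long is C7-C3 at its transition state?

The forecaster thought that the trifluoromethyl radical would be reactive and strongly electrophilic. It expected only a small intrinsic cost for the attack on the ring.

What happens here is an attack of a small carbon radical on a ring carbon of a six-membered aromatic ring.

In the substrate the six-membered ring holds one nitrogen, which is bonded to C6. C6 also bears the nitro group, and C7 lies between C6 and C8. C8 is bonded to the ring carbon that bears the bicyclic amine. In the product C7 carries a hydrogen and the new trifluoromethyl group, so C7-C3 is the one bond that forms. C7-C8 and C6-C7 are ring bonds of the substrate and are drawn as single bonds in the product.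

The forecaster judged that the ring would pull in two directions. The bicyclic amino group was thought to be a strong donor that favours charge transfer to the radical, but C7 should get no large direct push from it. The nitro group and the ring nitrogen should withdraw electron density around C7, which would slightly disfavour attack by an electrophilic radical. The forecaster expected a well stabilised adduct, with the unpaired electron spread over C8 and C6. It concluded that this adduct and the pi system as a whole should keep the barrier low. Weak attraction between the fragments in the gas phase should offset part of the cost. A low barrier and a clearly exothermic step should also mean an early transition state, with the forming bond long.

Energies are gas-phase electronic energy, measured from the separate molecules. The origin of energies and geometries is a neural network potential named OrbMol v2.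

For the step as a whole the computation returns a reaction energy of -21.0 kcal/mol, between the separated, relaxed molecules of the two sides. The transition state gives a barrier of 3.9 kcal/mol, and the blind forecast of 3.0 kcal/mol for the barrier ended up 0.9 kcal/mol too low. A single starting conformer stands behind the barrier.

Now the geometry, beginning in the ring. The optimised structures show C7-C8 at 1.38 Å at the reactant end of the path, a C7-C8 distance of 1.41 Å at the transition state and a C7-C8 distance of 1.50 Å at the product end of the path. The neighbouring ring bond has C6-C7 measuring 1.38 Å at the start of the path, a C6-C7 distance of 1.40 Å at the transition state and a C6-C7 distance of 1.49 Å at the product end.

The new bond comes next, with C7-C3 measuring 1.54 Å at the path's product end. The saddle point has a C7-C3 separation of 2.19 Å at the saddle, and the forecast of 2.35 Å for C7-C3 was 0.16 Å too long. The potential was trained to match ωB97M-V with def2-TZVPD. To match DFT on steps of this kind, the energy of the separated reactants was raised by four tenths of a kcal/mol.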